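`C=C[N:6]=[N+:5]=[N-:4].CCO[C:8](C)=[CH2:2]`

N6-C8 and N4-C2 are the two bonds that have to form, and neither of them exists in the starting molecules of the reaction as drawn, `C=C[N:6]=[N+:5]=[N-:4].CCO[C:8](C)=[CH2:2]>>C=C[N:6]1[N:5]=[N:4][CH2:2][C@:8]1(C)OCC`. Nothing is drawn as breaking outright. C8-C2 drops to a single bond, and N6-N5 drops to a single bond as well.

Take the two molecules one at a time. In the azide `C=C[N:6]=[N+:5]=[N-:4]`, N6 carries the vinyl group and is double-bonded to N5, the central nitrogen with the formal positive charge, and N5 is double-bonded to N4, the terminal nitrogen with the formal negative charge. In the other molecule, `[CH2:2]=[C:8](C)OCC`, C8 carries a methyl group and an ethoxy group and is double-bonded to C2, a methylene end. N6 meets C8 and N4 meets C2, so a ring closes. In `C=C[N:6]1[N:5]=[N:4][CH2:2][C@:8]1(C)OCC` the five ring atoms run N6, N5, N4, C2, C8. The vinyl group on N6 and the ethoxy group on C8 stay as drawn.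

As drawn, from left to right, this step is a 1,3-dipolar cycloaddition of an azide to an alkene.

Three things are open: the place of the transition state on the path, its height, and the order in which the two new bonds change. The setting, unless another is named: electronic energy, B3LYP-D3(BJ)/def2-SVP, the gas phase, with a barrier measured from the complex of the two partners. The bond orders are of Wiberg's kind, in the IAO basis and the charges are IAO charges. The pairs to look at are N6 with C8 and N4 with C2: in the calculation, at 2% of the stretch of the path in which the bonds change, the electronic energy at B3LYP-D3(BJ)/def2-SVP in the gas phase is 10.3 kcal/mol above the complex of the two partners, with N6-C8 at 2.58 Å (bond order 0.05), N4-C2 at 2.55 Å (0.07).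

Where does the transition state lie? The transition state lies at 37% of the stretch of the path in which the bonds change. How far have the bond changes come there? Judged by how far the bond changes have come at the transition state, 33% on average (under 40% early, over 60% late), the transition state is early; the per cent of the stretch says where it lies on the way, which is another measure.

How high does the saddle point stand? The calculation finds an 18.1 kcal/mol barrier at B3LYP-D3(BJ)/def2-SVP in the gas phase, in electronic energy, above the complex of the two partners. Beside it stands a 24.2 kcal/mol barrier at ωB97M-V/def2-TZVP//B3LYP-D3(BJ)/def2-SVP in the gas phase, in electronic energy, above the complex of the two partners.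

Do N6-C8 and N4-C2 change together or one after the other? Along the path N6-C8 lags behind N4-C2. Which of the two has come further at the transition state? At the transition state, N6-C8 is less advanced than N4-C2. At what point is each of the two half changed? N4-C2 is half changed at 41% of the stretch of the path in which the bonds change, and N6-C8 is half changed at 63% of that stretch. The path has a single stage.

N6-C8 and N4-C2 are the distances to read once more: at 96% of the stretch of the path in which the bonds change, the electronic energy at B3LYP-D3(BJ)/def2-SVP in the gas phase is 10.5 kcal/mol below the complex of the two partners, with N6-C8 at 1.65 Å (bond order 0.81), N4-C2 at 1.48 Å (0.99). From the point at 96% of that stretch the energy has 12.6 kcal/mol yet to fall to the minimum at the product end of the path. The calculation gives a -23.1 kcal/mol reaction energy at B3LYP-D3(BJ)/def2-SVP in the gas phase, in electronic energy, between the minima at the two ends of the path.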